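Study note, groups first. In `C[CH2:2][NH:8][CH:1]=O` a formyl group and an ethyl group sit on the same nitrogen, N8, which also carries one hydrogen, so this is a formamide. C1 is the formyl carbon, with its doubly bonded oxygen and one hydrogen. C2 is the methylene carbon of the ethyl group, bearing a methyl group and two hydrogens, one of which is H2. The whole step as drawn is `C[CH2:2][NH:8][CH:1]=O>>[H]/[N:8]=[CH:2]\C.O=[CH2:1]`. The class of this step gathers steps that start from one molecule, drawn from two public data sets and recomputed at one level, in each of which, as here, a carbon-hydrogen bond forms, a carbon-hydrogen bond breaks, a carbon-nitrogen bond breaks and a carbon-nitrogen single bond becomes a double bond. Of a structure only the changing bonds, and which of them have an atom in common, decide on membership; 10 non-hydrogen atoms is the largest member's size. One molecule on the left, two on the right: an imine and formaldehyde. H2 is the hydrogen that changes partner, so the C2-H2 bond breaks and the C1-H2 bond forms. The N8-C1 bond breaks as well, and that separates the formyl carbon from the nitrogen. C2-N8 rises to a double bond. At the saddle point the reacting atoms C1, H2, C2 and N8 form a ring of four atoms. New in `[H]/[N:8]=[CH:2]\C` is the carbon-nitrogen double bond, with C2 now bearing the methyl group and one hydrogen, and N8 bearing one hydrogen. New in `[CH2:1]=O` is the second hydrogen on C1, the carbon that now has its oxygen and two hydrogens. The two barriers told here count from the minimum at the reactant end of the path; in this class one molecule passes through the saddle point; all at B3LYP-D3(BJ)/def2-SVP in the gas phase, the geometries and harmonic frequencies too. No vibration is ever at rest; what all of them keep at absolute zero is the zero-point energy, and its change enters the barrier. This step has an electronic barrier of 86.8 kcal/mol; with zero-point energy it stands at 82.4 kcal/mol: a correction of -4.4 kcal/mol. 83 steps of the class are counted: their median correction is -4.1 kcal/mol, and four of five run from -5.1 kcal/mol to -3.6 kcal/mol; this step's correction lies inside that range. A margin of 1.0 kcal/mol around the electronic barrier less 4.1 kcal/mol took in at least four in five of these steps: keep it for a further step. Checked on this step itself: 82.7 kcal/mol from the rule, 82.4 kcal/mol from the calculation, a distance of 0.3 kcal/mol, inside the margin.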